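Notes to self, starting at the reactant end, where every bond still stands as drawn. The two partners are `[H]/[C-:1]=[O+:4]\[H]` and `CNC[CH2:2]O`. In the small one, C1 carries a formal negative charge, one hydrogen and a double bond to O4, which is drawn positive and carries its own hydrogen. In the amino alcohol, C2 is the carbon that holds the hydroxyl group; it also holds H2 and is joined to the methylene group next to the methylamino nitrogen. The product is `CNC[CH:2](O)[CH2:1][OH:4]`.

Reading the two sides against each other: C2-H2 breaks, C1-H2 forms, C2-C1 forms. So C1 ends up placed between C2 and H2, and the product is a diol with two neighbouring hydroxyl-bearing carbons. C1-O4 drops to a single bond, and the formal charges on C1 and O4 are gone in the product. At the transition state C1, C2 and H2 make a three-membered ring, with O4 outside it.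

Questions to carry along the path. Where in the stretch of bond changes does the transition state lie? How long are the three ring contacts there? How high is the barrier? And how far apart are C2 and C1 near the product end?

Two conventions. For energies, what follows is electronic energy at B3LYP-D3(BJ)/def2-SVP in the gas phase wherever nothing else is named, with each barrier counted from the complex of the two partners. For bonding, the bond orders are of Wiberg's kind, in the IAO basis.

Now the top of the path, the thing to look at being the triangle of C1, C2 and H2 and where the hydrogen stands between its two carbons. The calculation finds that at 55% of the stretch of the path in which the bonds change the electronic energy at B3LYP-D3(BJ)/def2-SVP in the gas phase is 18.2 kcal/mol above the complex of the two partners, with C1-H2 at 1.25 Å (bond order 0.58), C2-C1 at 2.31 Å (0.46), C2-H2 at 1.40 Å (0.36). As for its place, judged by how far the bond changes have come, the transition state is central.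

For each ring bond there is also a midpoint of its own change, worth keeping side by side for later reference: C2-H2 reaches half of its change at 52% of the stretch of the path in which the bonds change, C1-H2 reaches half of its change at 52% of that stretch, and C2-C1 reaches half of its change at 56% of that stretch. On the overall form of the profile, the path has a single stage.

The height, then. The geometry level has a barrier in electronic energy above the complex of the two partners at B3LYP-D3(BJ)/def2-SVP in the gas phase that comes to 18.2 kcal/mol. The single-point energy on the same geometries yields a barrier in electronic energy above the complex of the two partners at ωB97M-V/def2-TZVP//B3LYP-D3(BJ)/def2-SVP in the gas phase that comes to 23.8 kcal/mol.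

Next, past the top and toward the product side. What to check there: the distance between H2 and its old carbon, the state of the new bond from H2 to C1, and the gap that is left between the two carbons. Near the product end, at 95% of the stretch of the path in which the bonds change the electronic energy at B3LYP-D3(BJ)/def2-SVP in the gas phase is 29.5 kcal/mol below the complex of the two partners, with C1-H2 at 1.10 Å (bond order 0.96), C2-C1 at 2.08 Å (0.79), C2-H2 at 2.38 Å (0.00).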